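`[Cl:9][C:8][Cl:7].CC(C)(C1CC1)[C:1]#[CH:4]>>CC(C)(C1CC1)[C:1]1=[CH:4][C:8]1([Cl:9])[Cl:7]`

`[Cl:9][C:8][Cl:7].CC(C)(C(F)(F)F)[C:1]#[CH:4]>>CC(C)(C(F)(F)F)[C:1]1=[CH:4][C:8]1([Cl:9])[Cl:7]`

One class holds both reactions shown: taken from left to right as drawn, either one is an addition of a singlet carbene to an alkyne (a cyclopropene forms).

One group separates the two reactions: the cyclopropyl member has a cyclopropyl group at the spot where the trifluoromethyl member has a trifluoromethyl group. In both members the left-hand side holds two separate molecules. One is the carbene, whose C8 bears Cl7 and Cl9 and nothing else. The other is a terminal alkyne: C1 and C4 are joined by a triple bond, C4 carries a hydrogen, and C1 carries a quaternary carbon with two methyl groups and the changed group. The right-hand side holds one molecule, a cyclopropene whose three-membered ring is C1, C4 and C8. Two bonds are new there, C8-C4 and C8-C1. Between C1 and C4 a double bond stands where the triple bond stood, so one of the three bonds between these atoms is gone. The changed group sits on none of C1, C4 and C8. On each side it is attached to the quaternary carbon, and that carbon is bonded to C1, so one carbon lies between the group and C1.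

The structures of reactants and products were optimised once, at B3LYP-D3(BJ)/def2-SVP, and both levels use them; one definition serves both members: right-hand side less left-hand side, taken between the separate, relaxed molecules of the two sides; which member has the lower, that is the more negative, reaction energy is said only for differences above 1.0 kcal/mol; what is compared throughout is the electronic reaction energy in the gas phase.

For the reaction energy at B3LYP-D3(BJ)/def2-SVP the calculation returns -73.8 kcal/mol for the cyclopropyl member and -74.4 kcal/mol for the trifluoromethyl member; neither is named as the lower, since 0.6 kcal/mol is too close to call.

The cyclopropyl member's reaction energy at ωB97M-V/def2-TZVP amounts to -67.3 kcal/mol, the trifluoromethyl member's to -68.4 kcal/mol: a difference of 1.1 kcal/mol, and the trifluoromethyl member lies lower.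

On paper, the trifluoromethyl member's reaction forwards and the cyclopropyl member's backwards add up to an exchange, whose energy is the trifluoromethyl member's reaction energy less the cyclopropyl member's.

The step from B3LYP-D3(BJ)/def2-SVP to ωB97M-V/def2-TZVP changes the reaction energy of the cyclopropyl member by +6.5 kcal/mol and that of the trifluoromethyl member by +6.0 kcal/mol; the difference was -0.6 kcal/mol and becomes -1.1 kcal/mol: a change of 0.5 kcal/mol.

Within the class (249 counted pairs from 147 reactions), the median shift of a reaction energy is 6.3 kcal/mol in size, the median change of a difference 0.3 kcal/mol; eight in ten differences change by 0.8 kcal/mol or less; of 101 pairs with a lower member at B3LYP-D3(BJ)/def2-SVP, that member is still the lower at ωB97M-V/def2-TZVP in 72, the other one in none, and the call is too close in 29; this pair was itself counted for the class.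

Looking ahead to the next pair of this class, take the difference as it stands at B3LYP-D3(BJ)/def2-SVP and use that value at ωB97M-V/def2-TZVP: eight pairs out of ten stay within 0.8 kcal/mol; the ranking is kept in 72 of 101 ranked pairs; for a single reaction energy the median shift is 6.3 kcal/mol: at least twice a difference's 0.3 kcal/mol; the counts compare one setting with the other and give no verdict on either level.

Carried over unchanged, this pair's difference would be off by 0.5 kcal/mol, within the 0.8 kcal/mol allowed; no ranking can be given at B3LYP-D3(BJ)/def2-SVP; at ωB97M-V/def2-TZVP the trifluoromethyl member is the lower.

How often such an estimate holds was counted on some computed cases of the class; for further cases it may hold less often.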